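`Cl/[CH:3]=[CH:1]\[CH:6]=[CH2:9].c1coc([CH:7]=[O:2])n1`

Question: what barrier does this step have at each level of theory when the structures stay those of a single optimisation, and how far does each value lie from the one at the level of that optimisation?

The ring in which the bonds change has six atoms at the saddle point, C3, C1, C6, C9, C7 and O2, in the step `Cl/[CH:3]=[CH:1]\[CH:6]=[CH2:9].c1coc([CH:7]=[O:2])n1>>Cl[C@H:3]1[CH:1]=[CH:6][CH2:9][C@@H:7](c2ncco2)[O:2]1`. The step drawn here, read from left to right, is a hetero-Diels-Alder reaction of a diene with a heterodienophile. The diene `[CH2:9]=[CH:6]/[CH:1]=[CH:3]\Cl` carries the chlorine on C3, and the heterodienophile `[O:2]=[CH:7]c1ncco1` carries its five-membered ring on C7. Two bonds form, C9-C7 and C3-O2. C1-C3, C9-C6 and C7-O2 each drop to a single bond, while C6-C1 rises to a double bond. The exo saddle point and the minima on both sides were optimised at B3LYP-D3(BJ)/def2-SVP, and every other level is a single point on those geometries.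

Two questions stay open. How high is the barrier at each level? How far from the reference does each value lie?

For the answer, energies are given in electronic energy at B3LYP-D3(BJ)/def2-SVP in the gas phase and a barrier is counted from the separated molecules, unless something else is named. The reference is a barrier of 24.6 kcal/mol in electronic energy above the separated molecules at B3LYP-D3(BJ)/def2-SVP in the gas phase. Beside it stands a barrier of 22.8 kcal/mol in electronic energy above the separated molecules at PBE0-D3(BJ)/def2-SVP//B3LYP-D3(BJ)/def2-SVP in the gas phase. Keeping that functional and changing the basis set brings a barrier of 25.7 kcal/mol in electronic energy above the separated molecules at PBE0-D3(BJ)/def2-TZVP//B3LYP-D3(BJ)/def2-SVP in the gas phase. Next comes a barrier of 28.0 kcal/mol in electronic energy above the separated molecules at M06-2X/6-311+G(d,p)//B3LYP-D3(BJ)/def2-SVP in the gas phase. The same saddle point then has a barrier of 31.0 kcal/mol in electronic energy above the separated molecules at ωB97X-D/6-311+G(d,p)//B3LYP-D3(BJ)/def2-SVP in the gas phase. The last of the barriers is a barrier of 29.9 kcal/mol in electronic energy above the separated molecules at ωB97M-V/def2-TZVP//B3LYP-D3(BJ)/def2-SVP in the gas phase.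

Now the reaction energies, for the step to `Cl[C@H]1C=CC[C@@H](c2ncco2)O1`. The reference here is a reaction energy that comes to -30.0 kcal/mol in electronic energy between the separate, relaxed molecules of the two sides at B3LYP-D3(BJ)/def2-SVP in the gas phase. In the same order of levels, the calculation continues with a reaction energy that comes to -38.0 kcal/mol in electronic energy between the separate, relaxed molecules of the two sides at PBE0-D3(BJ)/def2-SVP//B3LYP-D3(BJ)/def2-SVP in the gas phase. The next entry is a reaction energy that comes to -31.9 kcal/mol in electronic energy between the separate, relaxed molecules of the two sides at PBE0-D3(BJ)/def2-TZVP//B3LYP-D3(BJ)/def2-SVP in the gas phase. After it stands a reaction energy that comes to -33.4 kcal/mol in electronic energy between the separate, relaxed molecules of the two sides at M06-2X/6-311+G(d,p)//B3LYP-D3(BJ)/def2-SVP in the gas phase. Then comes a reaction energy that comes to -30.6 kcal/mol in electronic energy between the separate, relaxed molecules of the two sides at ωB97X-D/6-311+G(d,p)//B3LYP-D3(BJ)/def2-SVP in the gas phase. The series closes with a reaction energy that comes to -31.5 kcal/mol in electronic energy between the separate, relaxed molecules of the two sides at ωB97M-V/def2-TZVP//B3LYP-D3(BJ)/def2-SVP in the gas phase.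

That leaves the shifts of the barrier against the level of the optimisation, taken in the same order. To begin with, in electronic energy in the gas phase, the change from B3LYP-D3(BJ)/def2-SVP to PBE0-D3(BJ)/def2-SVP//B3LYP-D3(BJ)/def2-SVP lowers the barrier, counted from the separated molecules, by 1.8 kcal/mol. With the basis set changed, in electronic energy in the gas phase, the change from B3LYP-D3(BJ)/def2-SVP to PBE0-D3(BJ)/def2-TZVP//B3LYP-D3(BJ)/def2-SVP raises the barrier, counted from the separated molecules, by 1.1 kcal/mol. For the next level in line, in electronic energy in the gas phase, the change from B3LYP-D3(BJ)/def2-SVP to M06-2X/6-311+G(d,p)//B3LYP-D3(BJ)/def2-SVP raises the barrier, counted from the separated molecules, by 3.4 kcal/mol. Turning to the next name, in electronic energy in the gas phase, the change from B3LYP-D3(BJ)/def2-SVP to ωB97X-D/6-311+G(d,p)//B3LYP-D3(BJ)/def2-SVP raises the barrier, counted from the separated molecules, by 6.4 kcal/mol. Finally, in electronic energy in the gas phase, the change from B3LYP-D3(BJ)/def2-SVP to ωB97M-V/def2-TZVP//B3LYP-D3(BJ)/def2-SVP raises the barrier, counted from the separated molecules, by 5.3 kcal/mol.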